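The step as drawn, with labels on the reacting atoms, is `CC(C)(C)[C:8]([N-:7][N+:3]#[C:5]C)=[C:2](C)[CH3:10]>>CC(C)(C)/[C:8](=[N:7]/[N:3]=[CH:5]/C)[C:2](C)=[CH2:10]`. C8 carries a tert-butyl group and N7, and a double bond joins it to C2. C2 carries two methyl groups, and one of them holds C10 with H10 on it. Along the chain, N7 is bonded to N3, a triple bond is drawn from N3 to C5, and C5 carries a methyl group. N7 bears the negative formal charge and N3 the positive one.

The step drawn here, read from left to right, is a [1,6] shift of hydrogen from a methyl group, cis to the dipole on the far carbon of the vinyl group, to the nitrile carbon of an N-vinyl nitrile imine, giving an azine. This shift is one of two rival steps of this nitrile imine, and this calculation does not show it to beat the other, ring closure to a 4H-pyrazole.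

Which bonds have to change? H10-C10 breaks and H10-C5 forms. Between the two drawings, C10-C2 rises to a double bond, C8-N7 rises to a double bond and C2-C8 drops to a single bond. The triple bond N3-C5 becomes a double bond.

Is the moving hydrogen closer to C10 or to C5 at the transition state? The optimised saddle point has lengths of 1.42 Å for H10-C5 and 1.32 Å for H10-C10 at the transition state. The bond that breaks starts from H10-C10 measuring 1.11 Å at the reactant end of the path, and the bond that forms ends at H10-C5 measuring 1.11 Å at the product end of the path.

The next measure is bond order, and by bond order is meant the Wiberg bond order in the IAO basis, by charge the IAO charge, at B3LYP-D3(BJ)/def2-SVP. How far has each of the two bonds come? The saddle point has an H10-C10 bond order of 0.53 at the transition state and an H10-C5 bond order of 0.39. H10-C10 has made 44% of its change in bond order, and H10-C5 has made 42% of its change in bond order. At the transition state, H10-C10 and H10-C5 are about equally far along.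

What has happened in the chain between C10 and C5 at this point? The same structure has a C10-C2 bond order of 1.27 at the transition state, a C2-C8 bond order of 1.45 and a C8-N7 bond order of 1.32. The link to C5 shows an N3-C5 bond order of 1.98.

Where does the saddle point lie between reactant and product? The saddle point is central, and the two forming and breaking bonds have made 43% of their change in bond order on average at the transition state.

Does the path pass through an intermediate on the way? The path runs in one stage, with a synchronicity of 0.98 at the transition state.

How high is the climb to this saddle point? For the energies, what follows is electronic energy with zero-point energy at ωB97M-V/def2-TZVP on geometries from B3LYP-D3(BJ)/def2-SVP in the gas phase, with each barrier counted from the minimum at the reactant end of the path, wherever nothing else is named. The calculation gives a barrier that comes to 17.8 kcal/mol above the minimum at the reactant end of the path, in electronic energy with zero-point energy at ωB97M-V/def2-TZVP//B3LYP-D3(BJ)/def2-SVP in the gas phase.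

Does the height move in a continuum medium? The barrier, counted from the reactant at its lowest located minimum, moves by 0.6 kcal/mol on the way from the gas phase into the SMD (solvation model based on density) continuum model of acetonitrile, at B3LYP-D3(BJ)/def2-SVP, in electronic energy: the two values count as about the same.

Where does the step end, once the hydrogen sits on C5? The azine lies at the end of a -35.5 kcal/mol reaction energy between the minima at the two ends of the path, in electronic energy with zero-point energy at ωB97M-V/def2-TZVP//B3LYP-D3(BJ)/def2-SVP in the gas phase.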